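How high is the barrier for `COC(=O)O[C:9]1=[CH:1][C@H:8](c2ccccc2)[S:7](=O)(=O)[CH2:4]1>>COC(=O)O[C:9](/[CH:1]=[CH:8]/c1ccccc1)=[CH2:4].O=[S:7]=O`, and how far does that number differ from level to level?

Two bonds have to break: C8-S7 and C4-S7. S7 leaves with its two oxygens as sulfur dioxide. Nothing new is joined between separate atoms; the changes in the carbon chain are changes of order. C8-C1 rises to a double bond, C9-C4 rises to a double bond, and C1-C9 drops to a single bond. C8 carries the phenyl group and C9 the methyl carbonate group, and both groups stay on their carbons in the open chain. The five-membered ring of the reactant, made of S7, C4, C9, C1 and C8, is gone in the product. The step drawn here, read from left to right, is a cheletropic loss of sulfur dioxide from a 3-sulfolene to a diene.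

The saddle point and the minima on both sides were optimised at B3LYP-D3(BJ)/def2-SVP, and every other level here is a single point on those geometries. That leaves three questions. How high is the barrier at the level of the optimisation? What do the two single points give on those structures? And how large is the shift for each of them?

Energies are given in electronic energy at B3LYP-D3(BJ)/def2-SVP in the gas phase, unless something else is named, and a barrier is counted from the reactant at its lowest located minimum. For the saddle point of this step, the optimisation level brings a 15.5 kcal/mol barrier in electronic energy above the reactant at its lowest located minimum at B3LYP-D3(BJ)/def2-SVP in the gas phase. The first single point comes out with a 25.6 kcal/mol barrier in electronic energy above the reactant at its lowest located minimum at M06-2X/6-31G(d)//B3LYP-D3(BJ)/def2-SVP in the gas phase. The second single point yields a 24.2 kcal/mol barrier in electronic energy above the reactant at its lowest located minimum at ωB97X-D/6-311+G(d,p)//B3LYP-D3(BJ)/def2-SVP in the gas phase.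

Now the two sides of the step, the ring on the left and the open chain with sulfur dioxide on the right. Here the calculation finds a reaction energy of 3.5 kcal/mol in electronic energy between the separate, relaxed molecules of the two sides at B3LYP-D3(BJ)/def2-SVP in the gas phase. The first single point assigns a reaction energy of 11.2 kcal/mol in electronic energy between the separate, relaxed molecules of the two sides at M06-2X/6-31G(d)//B3LYP-D3(BJ)/def2-SVP in the gas phase. The second single point assigns a reaction energy of 9.0 kcal/mol in electronic energy between the separate, relaxed molecules of the two sides at ωB97X-D/6-311+G(d,p)//B3LYP-D3(BJ)/def2-SVP in the gas phase.

Back to the barrier, and to the shift for each single point, in the same order. In electronic energy in the gas phase, the change from B3LYP-D3(BJ)/def2-SVP to M06-2X/6-31G(d)//B3LYP-D3(BJ)/def2-SVP raises the barrier, counted from the reactant at its lowest located minimum, by 10.1 kcal/mol. For the second single point, in electronic energy in the gas phase, the change from B3LYP-D3(BJ)/def2-SVP to ωB97X-D/6-311+G(d,p)//B3LYP-D3(BJ)/def2-SVP raises the barrier, counted from the reactant at its lowest located minimum, by 8.7 kcal/mol.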